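How much can a group that stands outside the four reacting atoms move the barrier of a ring closure between a ketene and an aldehyde? That question has no meaning until the reaction itself is pinned down, so begin with one member, the ethoxy one: `CO[C:1](C)=[C:3]=O.CCOC[CH:4]=[O:6]>>CCOC[C@H:4]1[C@:1](C)(OC)[C:3](=O)[O:6]1`.

What has to be known here? First, what is common to all four members. The ketene `CO[C:1](C)=[C:3]=O` is the same molecule throughout. Its C1 bears a methoxy group and a methyl group, and its C3 bears the terminal oxygen. Each aldehyde brings a carbonyl carbon, C4, and a carbonyl oxygen, O6. Two bonds form: C1-C4 and C3-O6. C1-C3 drops to a single bond, and C4-O6 drops to a single bond. The drawn product, `CCOC[C@@H:4]1[O:6][C:3](=O)[C@@:1]1(C)OC`, holds a four-membered ring. Walking round that ring, one meets C1, C3, O6 and C4, and then C1 again. C3 keeps its terminal oxygen as a carbonyl group, and C1 keeps its methoxy and methyl groups.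

Second, what differs, and where. The variation lies entirely in the aldehyde: `CCOC[CH:4]=[O:6]`, `[O:6]=[CH:4]CF`, `[O:6]=[CH:4]CC(F)F` and `COC(=O)OC[CH:4]=[O:6]`. In each of them, C4 carries a methylene group, and the change sits on that methylene. The ethoxy member has the oxygen of an ethoxy group there. The methoxycarbonyloxy member also has an oxygen there, and that oxygen carries a carbonyl group of its own. No bond of that group stands among those that change. The fluoro member has a fluorine on the methylene. The difluoromethyl member has a carbon on the methylene, and its two fluorines stand on that next carbon along the chain.

The drawings therefore give three groupings: two members with oxygen on the methylene, one with fluorine there, and one with carbon there. A careful reader keeps these groupings in view and asks three things of them. How high is each barrier? Do the two members with oxygen on the methylene stand side by side? And what else differs from member to member, one quantity at a time?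

Energies need terms before they can be compared. The level is ωB97M-V/def2-TZVP//B3LYP-D3(BJ)/def2-SVP in the gas phase and the energies are given in electronic energy, unless something else is named; a barrier is counted from the separated molecules.

Now the barriers, taken in pairs. Put the ethoxy member beside the fluoro member: the barrier in electronic energy above the separated molecules at ωB97M-V/def2-TZVP//B3LYP-D3(BJ)/def2-SVP in the gas phase for the ethoxy member, 16.0 kcal/mol, is higher than that for the fluoro member, 14.8 kcal/mol. The two remaining members form the second pair: the barrier in electronic energy above the separated molecules at ωB97M-V/def2-TZVP//B3LYP-D3(BJ)/def2-SVP in the gas phase for the difluoromethyl member, 15.1 kcal/mol, and that for the methoxycarbonyloxy member, 14.8 kcal/mol, are about the same. The opening question asked for the size of the whole effect, and over the four members the calculation returns a range of 1.2 kcal/mol between the lowest and the highest value of the barrier in electronic energy above the separated molecules at ωB97M-V/def2-TZVP//B3LYP-D3(BJ)/def2-SVP in the gas phase in the series.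

A barrier by itself names no companion, and the sceptic wants to test candidates singly. The obvious candidate to test is the energy released on going from the separated molecules to the ring. How does that quantity run across the members? In rising order of the reaction energy in electronic energy between the separate, relaxed molecules of the two sides at ωB97M-V/def2-TZVP//B3LYP-D3(BJ)/def2-SVP in the gas phase: the fluoro member, -44.3 kcal/mol, and the difluoromethyl member, -44.1 kcal/mol, and the methoxycarbonyloxy member, -44.0 kcal/mol, and the ethoxy member, -43.5 kcal/mol, about the same.

The next candidate lies in the structure of the saddle point. Where on the path does it stand, and how far have the new bonds come? Any answer about progress needs a yardstick: by bond order is meant the Wiberg bond order in the IAO basis, at B3LYP-D3(BJ)/def2-SVP. On position, the transition state is early in all four members.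

That statement covers the whole series and leaves the individual bonds open. What are the distances between the atoms that are about to bond? Start with the carbon-carbon contact, the one that links the ketene's C1 to the aldehyde's C4: in rising order of the length of C1-C4 at the transition state: the fluoro member, 2.26 Å, and the methoxycarbonyloxy member, 2.28 Å, about the same; the difluoromethyl member, 2.34 Å; the ethoxy member, 2.51 Å. The carbon-oxygen contact needs the same inspection, and the groupings from the drawings are a convenient way to take it. For the two members with oxygen on the methylene, the optimised structures have C3-O6 measuring 1.86 Å at the transition state of the ethoxy member and C3-O6 measuring 2.03 Å at the transition state of the methoxycarbonyloxy member. The members with fluorine in the chain show C3-O6 measuring 2.05 Å at the transition state of the fluoro member and C3-O6 measuring 2.00 Å at the transition state of the difluoromethyl member.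

Distances between different pairs of atoms are awkward to set against each other. How can a contact between two carbons be weighed against one between carbon and oxygen? A share of the change in bond order puts both on one scale, and each new bond can be examined in its turn. For the carbon-carbon bond, in rising order of the share of its change in bond order that C1-C4 has made at the transition state: the ethoxy member, 20%; the difluoromethyl member, 26%, and the fluoro member, 27%, and the methoxycarbonyloxy member, 28%, about the same. Then the carbon-oxygen bond: in rising order of the share of its change in bond order that C3-O6 has made at the transition state: the fluoro member, 25%, and the methoxycarbonyloxy member, 27%, and the difluoromethyl member, 28%, about the same; the ethoxy member, 35%.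

One check remains, and it is made inside single members. Within one saddle point, does either new bond run ahead of the other? The calculation speaks to this directly for two of the four members, the two with fluorine in the chain. At the transition state of the difluoromethyl member, C3-O6 and C1-C4 are about equally far along. At the transition state of the fluoro member, C1-C4 and C3-O6 are about equally far along.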